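`[BH3-:3][NH3+:5].C/[N:2]=[CH:1]/c1cccc(Cl)c1`

The bonds that have to be made and broken, H5-N2, H3-C1, H5-N5 and B3-H3, are all in `[BH3-:3][NH3+:5].C/[N:2]=[CH:1]/c1cccc(Cl)c1>>[BH2:3][NH2:5].C[NH:2][CH2:1]c1cccc(Cl)c1`. The step drawn here, read from left to right, is a transfer of two hydrogens from an amine borane to an imine. Left side, molecule by molecule. The amine borane `[BH3-:3][NH3+:5]` has just two heavy atoms, B3 and N5, joined by a single bond. B3 bears three hydrogens and a formal negative charge; N5 bears three hydrogens and a formal positive charge. Of those six hydrogens, two move: H3 on B3 and H5 on N5. The imine `C/[N:2]=[CH:1]/c1cccc(Cl)c1` has its double bond between C1 and N2. N2 carries a methyl group. C1 carries one hydrogen and a benzene ring, with a chlorine meta to the ring carbon attached to C1. No bond to the chlorine, the methyl group or the ring changes. The two hydrogens that travel sit on neighbouring atoms of the amine borane, and they go to neighbouring atoms of the imine. On the nitrogen side, H5-N5 breaks and H5-N2 forms, which hands H5 from one nitrogen to the other. On the other side, B3-H3 breaks and H3-C1 forms, which hands H3 from boron to carbon. That makes two bonds formed and two broken, and C1-N2 drops to a single bond. New on the right: `C[NH:2][CH2:1]c1cccc(Cl)c1` is a secondary amine, with H5 as the new hydrogen on N2 and H3 as the new hydrogen on C1, now a methylene carbon. In `[BH2:3][NH2:5]`, B3 and N5 each bear two hydrogens and no formal charge. B3LYP-D3(BJ)/def2-SVP, gas phase, for energies, geometries and harmonic frequencies alike; in this class two molecules meet at the saddle point, and both barriers count from the separated molecules. Vibrations keep half a quantum each even at absolute zero: the zero-point energy; its change on the way to the saddle point goes into the barrier. A correction of -1.9 kcal/mol leads from 6.8 kcal/mol in electronic energy to 4.9 kcal/mol with zero-point energy. In the 49 reactions counted for this class the median correction is -1.3 kcal/mol, four in five from -1.9 kcal/mol to -0.8 kcal/mol. Taking 1.3 kcal/mol off the electronic barrier of each of these reactions gave the one with zero-point energy to within 0.6 kcal/mol in at least four cases in five: the margin to keep. Here: 5.5 kcal/mol with the median correction, 4.9 kcal/mol by the calculation: 0.6 kcal/mol apart, inside the margin. With the geometries unchanged, a better level, ωB97M-V/def2-TZVP, gives this step an electronic barrier of 13.8 kcal/mol.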